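Take the groups on the reacting atoms in `[CH:9]#[N+:3][S-:5].CC(C)[C:6]1=[CH:4]CCC1>>CC(C)[C@@:6]12CCC[C@@H:4]1[CH:9]=[N:3][S:5]2`: C6 of the alkene carries an isopropyl group and a ring methylene and has no hydrogen, while its double-bond partner C4 carries one hydrogen and a ring methylene. As drawn, from left to right, this step is a 1,3-dipolar cycloaddition of a nitrile sulfide to an alkene.

The nitrile sulfide is a chain of three heavy atoms, C9, N3 and S5. C9 carries one hydrogen and is triple-bonded to N3. N3 is drawn with a formal positive charge, and S5, at the other end of the chain, with a formal negative charge. Beyond that one hydrogen, the chain carries nothing. The alkene partner is a five-membered carbon ring with its double bond between C4 and C6. The other three ring atoms are methylene groups, and they link C4 back to C6.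

The two ends of the chain are the atoms that take up new partners. Carbon C9 bonds to C4, the alkene carbon with the hydrogen, and sulfur S5 bonds to C6, the alkene carbon with the isopropyl group. Two bonds form: C9-C4 forms at one end of the chain, and S5-C6 forms at the other. In the same step, C9-N3 drops to a double bond and C4-C6 drops to a single bond. Nothing breaks as drawn: N3 and S5 stay bonded to each other, and the drawn product carries no formal charges.

What is new in the product is a five-membered ring of C9, N3, S5, C6 and C4, fused to the carbon ring along C4-C6. C6 now bears sulfur beside its isopropyl group, C4 bears C9 beside its hydrogen, and C9 keeps its hydrogen.

Counted from the separated molecules; in this class two molecules meet at the saddle point; all at B3LYP-D3(BJ)/def2-SVP in the gas phase, the geometries and harmonic frequencies too. Vibrations keep half a quantum each even at absolute zero: the zero-point energy; its change on the way to the saddle point goes into the barrier. This reaction's barrier: 3.8 kcal/mol in electronic energy, 4.9 kcal/mol with zero-point energy; the correction is +1.1 kcal/mol. 491 reactions of the class are counted: their median correction is +1.0 kcal/mol, and four of five run from +0.7 kcal/mol to +1.3 kcal/mol. What to try on a further reaction of the class: add 1.0 kcal/mol, allow a margin of 0.3 kcal/mol; at least four cases in five stayed inside that. Here: 4.8 kcal/mol by the sum, 4.9 kcal/mol by the calculation: 0.1 kcal/mol apart, inside the margin.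

How often such an estimate holds was counted on some computed cases of the class; for further cases it may hold less often.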